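`CC(=O)O[C:4]([CH:7]=[CH2:6])=[CH2:1].c1cc(C[CH:5]=[O:3])co1`

When someone quotes "the barrier" of a step like this one, which number do they mean?

Let us begin with what the drawing tells us, before any energy comes in. In the first molecule, C4 carries the oxygen of an acetate ester group. C4 is double-bonded to C1, a methylene end, and single-bonded to C7, which is double-bonded to C6, the second methylene end. In the second molecule, C5 is an aldehyde carbon, double-bonded to O3, and it carries a methylene link to a furan ring.

The reaction as drawn is `CC(=O)O[C:4]([CH:7]=[CH2:6])=[CH2:1].c1cc(C[CH:5]=[O:3])co1>>CC(=O)O[C:4]1=[CH:7][CH2:6][O:3][C@H:5](Cc2ccoc2)[CH2:1]1`.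

As drawn, from left to right, this step is a hetero-Diels-Alder reaction of a diene with a heterodienophile.

Two bonds form, C1-C5 and C6-O3, and a ring of six atoms closes. C1-C4 drops to a single bond, C7-C6 drops to a single bond, C5-O3 drops to a single bond, and C4-C7 rises to a double bond. The ester group stays on C4.

Three things are open now. How high is the saddle point? From which starting point is that height counted? And what becomes of the number at other levels of theory?

Unless the sentence names something else, read every energy as electronic energy at ωB97M-V/def2-TZVP on geometries from B3LYP-D3(BJ)/def2-SVP in the gas phase and every barrier as measured from the separated molecules. The transition state computed for this step is the exo one. The step has a barrier of 23.0 kcal/mol at ωB97M-V/def2-TZVP//B3LYP-D3(BJ)/def2-SVP in the gas phase, in electronic energy, above the separated molecules.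

The two partners also form a complex, and that minimum is a starting point of its own. The same saddle point then carries a barrier of 30.1 kcal/mol at ωB97M-V/def2-TZVP//B3LYP-D3(BJ)/def2-SVP in the gas phase, in electronic energy, above the complex of the two partners.

How far apart do the two starting points lie on the level of the geometries themselves? Counted from the complex of the two partners the barrier in electronic energy at B3LYP-D3(BJ)/def2-SVP in the gas phase is 8.7 kcal/mol higher than counted from the separated molecules. The depth of the complex is no sharp number here: in a double-zeta basis close partners borrow each other's basis functions, and that lowers both the complex and the transition state by a few kcal/mol against the separated molecules.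

Next comes the level of theory. Level after level on the same structures (the saddle point and the minima on both sides, from B3LYP-D3(BJ)/def2-SVP), the barrier in electronic energy above the separated molecules in the gas phase reads 18.1 kcal/mol at B3LYP-D3(BJ)/def2-SVP, 25.7 kcal/mol at B3LYP/6-31G(d), 18.4 kcal/mol at PBE0-D3(BJ)/def2-TZVP, 24.0 kcal/mol at ωB97X-D/def2-TZVP and 23.0 kcal/mol at ωB97M-V/def2-TZVP.

Now take the other levels one at a time, each against the level of the geometries. First, going from B3LYP-D3(BJ)/def2-SVP to B3LYP/6-31G(d)//B3LYP-D3(BJ)/def2-SVP, in electronic energy in the gas phase, raises the barrier, counted from the separated molecules, by 7.6 kcal/mol. Next, going from B3LYP-D3(BJ)/def2-SVP to PBE0-D3(BJ)/def2-TZVP//B3LYP-D3(BJ)/def2-SVP, in electronic energy in the gas phase, moves the barrier, counted from the separated molecules, by 0.3 kcal/mol: the two values count as about the same. Finally, going from B3LYP-D3(BJ)/def2-SVP to ωB97X-D/def2-TZVP//B3LYP-D3(BJ)/def2-SVP, in electronic energy in the gas phase, raises the barrier, counted from the separated molecules, by 5.9 kcal/mol.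

Where does the step lead? It leads to the ring `CC(=O)O[C:4]1=[CH:7][CH2:6][O:3][C@H:5](Cc2ccoc2)[CH2:1]1`, with the furan ring on its methylene link at C5.

The step has a -20.0 kcal/mol reaction energy at B3LYP-D3(BJ)/def2-SVP in the gas phase, in electronic energy, between the minima at the two ends of the path.

The path ends with a -23.2 kcal/mol reaction energy at ωB97M-V/def2-TZVP//B3LYP-D3(BJ)/def2-SVP in the gas phase, in electronic energy, between the minima at the two ends of the path.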